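`C[C:7]1=[C:6](c2ccc(C(F)(F)F)cc2)[CH2:3][C:9](=O)[O:1][CH2:5]1`

Start with what hangs on the ring. C6 carries a phenyl ring with a trifluoromethyl group at its para position, and C7, its partner across the double bond, carries a methyl group. Next to C6 sits C3, a plain methylene, and next to C7 sits C5, another methylene. C3 is tied to C9, the carbonyl carbon of an ester, and C5 is tied to O1, the oxygen of that ester. The reactant `C[C:7]1=[C:6](c2ccc(C(F)(F)F)cc2)[CH2:3][C:9](=O)[O:1][CH2:5]1` is therefore a cyclic ester. Its ring holds six atoms, five carbons and one oxygen, with one carbon-carbon double bond inside the ring and the carbonyl oxygen outside it.

Now take the ring apart as the reaction is drawn. Two ring bonds break, C3-C9 and C5-O1. C3-C6 rises to a double bond, and C7-C5 rises to a double bond as well. Between them, C6-C7 drops to a single bond. O1-C9 rises to a double bond, so C9 ends up with double bonds to both of its oxygens. No hydrogen moves, and C3 and C5 each keep the two they started with.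

Two molecules come out of this. The diene `[CH2:5]=[C:7](C)[C:6](=[CH2:3])c1ccc(C(F)(F)F)cc1` has C3 and C5 as its two methylene ends and C6 and C7 as its two inner carbons. The methyl group stays on C7 and the trifluoromethyl-substituted phenyl ring stays on C6, so these two groups sit on neighbouring carbons in the middle of the diene. C9, O1 and the carbonyl oxygen leave as carbon dioxide, `O=C=O`.

This reaction's class has a card, which rests on 38 reactions of our own computing; each is, as drawn, a retro-hetero-Diels-Alder loss of carbon dioxide from a 3,6-dihydro-2-pyranone to a diene, and has a path that joins its two ends; all of them start from a 3,6-dihydro-2-pyranone with groups at positions 4 and 5, and have an aryl or hetaryl group as their varied group. At ωB97M-V/def2-TZVP//B3LYP-D3(BJ)/def2-SVP in the gas phase, all energies are electronic; a barrier counts from the minimum at the reactant end of the path. The card's median barrier is 44.5 kcal/mol, and eight of ten of its barriers lie between 43.0 kcal/mol and 48.5 kcal/mol. Tried on its own members, each left out in turn, the median of the others misses the calculated barrier by 1.7 kcal/mol on the mean; 71% of these estimates lie within two kcal/mol. Made without this reaction, the estimate is 44.5 kcal/mol. The calculation gives a barrier of 44.6 kcal/mol. Against the card's middle eight tenths this barrier lies inside the span. At 0.1 kcal/mol too low, the estimate's miss is smaller than the card's mean error of 1.7 kcal/mol. At the saddle point, C3-C9 measures 1.70 Å to 1.78 Å in eight of ten of the card's reactions, 1.75 Å by the card's estimate and 1.72 Å in the calculation; C5-O1 measures 2.17 Å to 2.25 Å in eight of ten of the card's reactions, 2.22 Å by the card's estimate and 2.25 Å in the calculation. As judged by how far its bonds have changed, the saddle point is central.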